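`C/[C:1](=[CH:9]/[C:8](C(F)(F)F)=[O:5])[O:7][C:3](=O)CC#N`

O5-C3 has to form and O7-C3 has to break, and you can read both off this reaction: `C/[C:1](=[CH:9]/[C:8](C(F)(F)F)=[O:5])[O:7][C:3](=O)CC#N>>C[C:1](/[CH:9]=[C:8](/C(F)(F)F)[O:5][C:3](=O)CC#N)=[O:7]`. What do you see at C3? It is the carbonyl carbon of an acyl group, and it carries a methylene with a cyano group on it. On the left, C3 is bonded to O7, and O7 sits on C1, the carbon with the methyl group. O5 is the carbonyl oxygen on C8, the carbon with the trifluoromethyl group, and C9 links C1 to C8. So the acyl group passes from O7 to O5. What happens to the chain in between? C1-O7 rises to a double bond, and so does C8-C9, while O5-C8 drops to a single bond and C9-C1 drops to a single bond. What do we call such a step? The step drawn here, read from left to right, is a 1,5-shift of an acyl group between the two oxygens of an enol ester of a 1,3-dicarbonyl compound.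

Where do the structures come from? The saddle point and the minima on both sides were optimised at B3LYP-D3(BJ)/def2-SVP, and the two other levels are single points on those structures. So what is still open? How high is the barrier, what do the two other levels give for it, and does the step cost energy or release it from end to end?

For what comes now, the level is B3LYP-D3(BJ)/def2-SVP in the gas phase and the energies are given in electronic energy, unless something else is named; a barrier is counted from the reactant at its lowest located minimum. How high is the saddle point, then? The calculation finds a barrier in electronic energy above the reactant at its lowest located minimum at B3LYP-D3(BJ)/def2-SVP in the gas phase that comes to 12.3 kcal/mol. What about the next level? There you have a barrier in electronic energy above the reactant at its lowest located minimum at PBE0-D3(BJ)/def2-SVP//B3LYP-D3(BJ)/def2-SVP in the gas phase that comes to 11.7 kcal/mol. And the remaining one? It gives a barrier in electronic energy above the reactant at its lowest located minimum at ωB97M-V/def2-TZVP//B3LYP-D3(BJ)/def2-SVP in the gas phase that comes to 14.3 kcal/mol.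

Now look at the far end of the step. Does the acyl shift cost energy overall? The step carries a reaction energy of 0.9 kcal/mol in electronic energy between the separate, relaxed molecules of the two sides at B3LYP-D3(BJ)/def2-SVP in the gas phase. Next in line comes a reaction energy of 1.0 kcal/mol in electronic energy between the separate, relaxed molecules of the two sides at PBE0-D3(BJ)/def2-SVP//B3LYP-D3(BJ)/def2-SVP in the gas phase. The remaining level brings a reaction energy of 0.7 kcal/mol in electronic energy between the separate, relaxed molecules of the two sides at ωB97M-V/def2-TZVP//B3LYP-D3(BJ)/def2-SVP in the gas phase.

How far apart are the levels at the saddle point? Count from the level that found the structures, and take the others in the same order. Going from B3LYP-D3(BJ)/def2-SVP to PBE0-D3(BJ)/def2-SVP//B3LYP-D3(BJ)/def2-SVP, in electronic energy in the gas phase, moves the barrier, counted from the reactant at its lowest located minimum, by 0.6 kcal/mol, which counts as about the same. And then, going from B3LYP-D3(BJ)/def2-SVP to ωB97M-V/def2-TZVP//B3LYP-D3(BJ)/def2-SVP, in electronic energy in the gas phase, raises the barrier, counted from the reactant at its lowest located minimum, by 2.0 kcal/mol.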